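In `C[C:6]#[N+:4][N-:7]/[CH:3]=[N:5]/c1ccncc1>>C[c:6]1[n:4][n:7][cH:3][n:5]1-c1ccncc1`, a methyl group sits on C6 and a pyridine ring, joined through the carbon opposite its ring nitrogen, sits on N5. The step drawn here, read from left to right, is a ring closure of an N-imidoyl nitrile imine to a 4H-1,2,4-triazole. C6 is triply bonded to N4, which bears the formal positive charge, and N4 is bonded to N7, which bears the formal negative charge. N7 is singly bonded to C3, a carbon with one hydrogen, and C3 is doubly bonded to N5. C6 and N5 are the two ends of this open chain. The new bond C6-N5 forms between them and closes a five-membered ring that carries no formal charge. C3-N5 drops to a single bond, and N7-C3 rises to a double bond. C6-N4, triple in the reactant, is a double bond when the ring is drawn with alternating bonds. C6 now bears the methyl group and two ring nitrogens, and N5 bears the pyridine ring and two ring carbons. Both barriers are electronic energies in the gas phase, counted from the reactant at its lowest located minimum, on geometries from B3LYP-D3(BJ)/def2-SVP. The barrier of this step: 6.3 kcal/mol at B3LYP-D3(BJ)/def2-SVP; 6.1 kcal/mol at B3LYP-D3(BJ)/def2-TZVP; the move, -0.2 kcal/mol. Computed alike, 65 steps of its class show a median move of -0.2 kcal/mol; the middle eight tenths reach from -0.5 kcal/mol to +0.2 kcal/mol: this step lies inside that span. A small median move, -0.2 kcal/mol: the allowance is what to mind; what carries over to a next step computed alike is the barrier at B3LYP-D3(BJ)/def2-SVP plus the class's median, with an allowance of 0.4 kcal/mol, as an estimate of the barrier at B3LYP-D3(BJ)/def2-TZVP: in the class itself that held for eight of ten or more of the steps. This step's own barriers, 6.3 kcal/mol at B3LYP-D3(BJ)/def2-SVP and 6.1 kcal/mol at B3LYP-D3(BJ)/def2-TZVP, differ by 0.2 kcal/mol; the median puts the sum at 6.1 kcal/mol, a distance of 0.0 kcal/mol: within the allowance. The 65 steps counted do not include this step.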